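A: Three bonds change as drawn in `C[C:9]1=[N:6][CH2:4][CH2:7][O:3]1>>C[C:9](/[N:6]=[CH:4]\[CH3:7])=[O:3]`. C7-H4 forms, C4-H4 breaks, and C7-O3 breaks.

B: C4 and C7 are neighbours in the five-membered ring, so H4 goes from one carbon to the adjacent one, and the ring opens at O3. What else sits on the reacting atoms?

A: C4 is bonded to N6, and N6 is double-bonded to C9, which bears a methyl group and O3. In the product, N6-C4 rises to a double bond, C9-N6 drops to a single bond, and C9-O3 rises to a double bond. The reacting atoms make a ring of six at the saddle point.

B: Then the questions are about that one picture. How far apart are C7 and O3 there, and where does H4 stand between its two carbons?

A: For reference, the ring holds C7-O3 at 1.44 Å in the reactant as the data set optimised it and C4-H4 at 1.09 Å. The calculation gives lengths of 1.51 Å for C7-H4 and 1.23 Å for C4-H4 and 2.26 Å for C7-O3 at the transition state.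

B: Lengths of unlike bonds are awkward to set side by side. Is there a common scale?

A: Yes: bond orders are Wiberg bond orders in the IAO basis and charges are IAO charges, at B3LYP-D3(BJ)/def2-SVP on the data set's geometries. On that scale C7-O3 has made 71% of its change in bond order at the transition state, while C4-H4 has made 38% of its change in bond order and C7-H4 has made 31% of its change in bond order.

B: And the ring opening against the hydrogen shift?

A: The calculation finds that C7-O3 is further along than C4-H4 at the transition state, and at the transition state, C7-O3 is further along than C7-H4.

B: What has O3 taken on while C7-O3 is that stretched?

A: The calculation puts -0.36 e on O3 in the reactant as the data set optimised it and -0.49 e on O3 at the transition state.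

B: Does the carbonyl already show?

A: The saddle point has C9-O3 with a bond order of 1.51 and C9-N6 with a bond order of 1.36.

B: Which side does the saddle point look like overall?

A: By the calculation, on average the three forming and breaking bonds stand at 47% of their change in bond order, and the transition state is central.

B: Now the energies. State the convention.

A: Here what follows is electronic energy at ωB97X-D3/def2-TZVP in the gas phase wherever nothing else is named, with each barrier counted from the reactant as the data set optimised it. The energies at ωB97X-D3/def2-TZVP are those of the data set of Grambow, Pattanaik and Green; the set checked that the motion of the imaginary mode fits the bonds that change and reports no path followed down from the saddle point; bond orders, charges and any energy named at B3LYP-D3(BJ)/def2-SVP are ours, on the data set's geometries.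

B: How high is the climb?

A: The calculation gives a 70.1 kcal/mol barrier in electronic energy at ωB97X-D3/def2-TZVP in the gas phase (above the reactant as the data set optimised it).

B: How do the ring and the open chain compare?

A: The calculation gives a reaction energy of 1.6 kcal/mol in electronic energy at ωB97X-D3/def2-TZVP in the gas phase (between the two sides as the data set optimised them).

B: And the way back?

A: For the back reaction the calculation gives a reverse barrier of 68.5 kcal/mol in electronic energy at ωB97X-D3/def2-TZVP in the gas phase (above the product as the data set optimised it).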